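I start with what is drawn. The reactant is `[H]/[N:1]=[C:5](/C)[C:7](N)=[C:6](C)C`. N1 carries one hydrogen and is doubly bonded to C5. C5 bears a methyl group and is joined to C7. C7 bears an amino group and is doubly bonded to C6. C6 bears two methyl groups. The product is `C[C:6]1(C)[C:7]2(N)[NH:1][C:5]21C`.

Now the bonds. C5-C6 forms. C7-N1 forms. C7-C6 drops to a single bond. C5-N1 drops to a single bond. The link between C5 and C7 is drawn single on both sides. So the product holds two three-membered rings that share that link. One ring has C5, C6 and C7. The other has C5, C7 and N1. The reacting atoms make a ring of four atoms at the transition state.

What would one expect from this alone? The forecaster reasoned that closing two fused small rings from a conjugated chain should cost a very great deal of energy. It reasoned that such a product should lie high above the reactant, so the transition state would come late. The forecaster pictured the amino group on C7 making C6 the electron-rich end, and it thought C5 would be the electrophilic carbon of the imine. The forecaster concluded that C6 would swing onto C5 first. It thought N1 would close onto C7 only afterwards. The forecaster expected two distinguishable stages across one saddle.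

I walk the path now. I need conventions before any number. On energies: barriers are counted from the minimum at the reactant end of the path; unless something else is named they are given in electronic energy, in the gas phase, at B3LYP-D3(BJ)/def2-SVP. On bonds: the bond orders are of Wiberg's kind, in the IAO basis.

I look at the reactant end and ask where the four atoms stand. The calculation gives a clear picture there: at 3% of the stretch of the path in which the bonds change the electronic energy at B3LYP-D3(BJ)/def2-SVP in the gas phase is 36.9 kcal/mol above the minimum at the reactant end of the path, with C5-C6 at 2.28 Å (bond order 0.08), C7-N1 at 2.40 Å (0.07).

Next I want the top. The climb comes out in the calculation as a 75.1 kcal/mol barrier in electronic energy above the minimum at the reactant end of the path at B3LYP-D3(BJ)/def2-SVP in the gas phase. The second level of theory gives a 78.0 kcal/mol barrier in electronic energy above the minimum at the reactant end of the path at ωB97M-V/def2-TZVP//B3LYP-D3(BJ)/def2-SVP in the gas phase. On the height: the blind forecast of 50.0 kcal/mol for the barrier in electronic energy above the minimum at the reactant end of the path at B3LYP-D3(BJ)/def2-SVP in the gas phase came out 25.1 kcal/mol too low.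

Where does the top lie along the stretch? By the calculation, the transition state comes at 51% of the stretch of the path in which the bonds change. On the position: the blind forecast that the transition state would be late does not hold: judged by how far the bond changes have come, the transition state is central.

How do the two new bonds compare at the top? The calculation says that at the transition state, C5-C6 is further along than C7-N1. On the sequence along the whole path: the blind forecast that C5-C6 would change before C7-N1 along the path has the numbers leaning in its favour: they put C5-C6 ahead, though not by enough on every measure for a firm call.

I move past the top and look at the two closing contacts again. The calculation finds that at 76% of the stretch of the path in which the bonds change the electronic energy at B3LYP-D3(BJ)/def2-SVP in the gas phase is 63.1 kcal/mol above the minimum at the reactant end of the path, with C5-C6 at 1.59 Å (bond order 0.86), C7-N1 at 1.97 Å (0.63).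

One question is left, the shape of the path. On that: the blind forecast that the path would run in two stages does not hold: the path has a single stage.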